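I start where the forecaster started, with nothing but the two drawings. The forecaster thought of a chain that would have to coil up on itself. It reasoned that the amino group would have to swing across to reach the ketone carbon while the carbonyl oxygen bends toward the imine carbon. The forecaster argued that this should cost the open chain its delocalisation. It reasoned that the product should lie well above the starting material, and that the transition state should therefore look like the product. The forecaster judged that neither the methyl group nor the terminal imino hydrogen would steady the developing charges. From all this it expected a very high barrier. It also expected the new bond from oxygen to carbon to be fairly short at the top, and that the bond from the amidine carbon to the amino nitrogen would be well stretched there.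

Now I go through it myself, one item at a time. The reactant is `[H]/N=[C:7](/[N:8]=[CH:3]\[C:9](C)=[O:2])[NH2:4]`. The product is `C[C:9]1([NH2:4])[O:2][CH:3]1[N:8]=[C:7]=N`. I read the changes off the drawings. N4 sits on C7 at the start and on C9 at the end. So C7-N4 breaks and C9-N4 forms. O2 is the carbonyl oxygen on C9. C3-O2 closes, and the product has a ring of three atoms, namely C9, O2 and C3. C9-O2 drops to a single bond. C3-N8 drops to a single bond as well. C7-N8 rises to a double bond, and C7 ends with a double bond on either side. At the saddle point the reacting atoms form a ring of six. That settles what has to move.

Geometry next. I take the closing bond. The optimised saddle point has a C3-O2 distance of 1.87 Å at the transition state, against a C3-O2 distance of 1.43 Å at the product end of the path. On this length, the blind forecast of 1.85 Å for C3-O2 at the transition state came out 0.02 Å too short, which counts as a hit.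

I move to the bond that is given up. It starts with a C7-N4 distance of 1.37 Å at the reactant end of the path, and the calculation finds a C7-N4 distance of 1.86 Å at the transition state. The forecast of 2.05 Å for C7-N4 came out 0.19 Å too long.

One bond is left, the one that takes up the nitrogen. I find a C9-N4 distance of 1.51 Å and a C9-N4 distance of 1.42 Å at the product end of the path.

What moves at the top? The saddle point carries a single imaginary frequency of 387i cm-1. Within that mode, C7-N4 makes up 50% of the stretching of the three forming and breaking bonds in the imaginary mode, and C3-O2 makes up 44% of the stretching of the three forming and breaking bonds in the imaginary mode. For the third bond, C9-N4 makes up 6% of the stretching of the three forming and breaking bonds in the imaginary mode.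

Lengths alone do not tell me how far each bond has come. I need bond orders, and I fix the convention: charges are IAO charges and bond orders are Wiberg bond orders in the IAO basis, at B3LYP-D3(BJ)/def2-SVP. I go bond by bond. C9-N4 stands at 81% of its change in bond order at the transition state. C3-O2 stands at 47% of its change in bond order. C7-N4 stands at 58% of its change in bond order. I set the two forming bonds side by side: the bond order of C3-O2 at the transition state, 0.47, is smaller than that of C9-N4, 0.87. Over the set, the three forming and breaking bonds have made 62% of their change in bond order on average at the transition state. The measure of evenness is a synchronicity of 0.84 at the transition state, and the path runs in one stage. Where along the path does the top sit? The blind forecast that the transition state would be late holds: the transition state is late.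

I check oxygen before the energies. O2 carries a charge of -0.38 e on O2 at the reactant end of the path and a charge of -0.57 e on O2 at the transition state.

Energy is the remaining question. I state the convention once: barriers are counted from the minimum at the reactant end of the path; unless something else is named they are given in electronic energy, in the gas phase, at ωB97M-V/def2-TZVP//B3LYP-D3(BJ)/def2-SVP. The two ends of the path are separated by a reaction energy of 18.8 kcal/mol in electronic energy between the minima at the two ends of the path at ωB97M-V/def2-TZVP//B3LYP-D3(BJ)/def2-SVP in the gas phase. Then the height of the top itself: with the saddle point and the minima on both sides kept as optimised at B3LYP-D3(BJ)/def2-SVP, the barrier in electronic energy above the minimum at the reactant end of the path in the gas phase comes to 41.8 kcal/mol at B3LYP-D3(BJ)/def2-SVP, 43.5 kcal/mol at M06-2X/def2-TZVP and 43.3 kcal/mol at ωB97M-V/def2-TZVP. Concerning that height, the blind forecast of 62.0 kcal/mol for the barrier in electronic energy above the minimum at the reactant end of the path at ωB97M-V/def2-TZVP//B3LYP-D3(BJ)/def2-SVP in the gas phase came out 18.7 kcal/mol too high.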